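Begin with the two molecules as drawn. In `C1CC1[N+:2](=[CH2:9])[O-:1]` the nitrogen N2 bears three things: a cyclopropyl group, the oxygen O1 with its formal negative charge, and the methylene end C9, joined to N2 by a double bond. C9 carries hydrogens and no other group. In `N#C/[CH:6]=[CH:4]/C#N` the two alkene carbons C4 and C6 each carry one hydrogen and one cyano group, and the two cyano groups stand trans across the C6-C4 double bond.

Which bonds have to change? The reaction as drawn is `C1CC1[N+:2](=[CH2:9])[O-:1].N#C/[CH:6]=[CH:4]/C#N>>N#C[C@@H:6]1[CH2:9][N:2](C2CC2)[O:1][C@H:4]1C#N`. Two bonds form, C9-C6 and O1-C4. C9-N2 drops to a single bond, and C6-C4 drops to a single bond. The new ring holds five atoms, O1, N2, C9, C6 and C4, with the cyclopropyl group on N2 and a cyano group on each of C6 and C4.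

Do the two paths part? Path 1 ends in `N#C[C@@H:6]1[CH2:9][N:2](C2CC2)[O:1][C@H:4]1C#N` and path 2 in `N#C[C@H:6]1[CH2:9][N:2](C2CC2)[O:1][C@@H:4]1C#N`. The atoms are joined alike in both drawings: C9 is bonded to C6 and O1 to C4. The drawings differ at their two stereocentres, C6 and C4, each of which has the opposite configuration in the second drawing, so the drawings are mirror images. The two paths are one and the same reaction, which gives both enantiomers, and any gap between the paths' numbers comes only from the shapes of the structures computed, not from the hand drawn.

What would the structures lead one to expect of the two barriers? The forecaster reasoned that neither reactant held a stereocentre. It reasoned that the two products would be mirror images of each other. The forecaster thought that the two approaches would pass through transition states that were mirror images too. It argued that such structures should have identical electronic energies. The forecaster expected that the gap between the two barriers would vanish and that the two would be the same.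

Here the level is ωB97M-V/def2-TZVP//B3LYP-D3(BJ)/def2-SVP in the gas phase, energies are told in electronic energy and a barrier is measured from the separated molecules, save where something else is named. The blind forecast that the two barriers would come out about the same does not hold for the structures computed: the barrier in electronic energy above the separated molecules at ωB97M-V/def2-TZVP//B3LYP-D3(BJ)/def2-SVP in the gas phase on path 2, 7.4 kcal/mol, is higher than that on path 1, 5.7 kcal/mol. Mirror images do have identical energies, so the gap shows only that the computed transition states differ in shape and are not mirror images of each other. On the size of the difference, the blind forecast of 0.0 kcal/mol for the gap between the two barriers in electronic energy above the separated molecules at ωB97M-V/def2-TZVP//B3LYP-D3(BJ)/def2-SVP in the gas phase came out 1.7 kcal/mol too small.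

How do the two barriers stand against each other? The barrier in electronic energy above the separated molecules at ωB97M-V/def2-TZVP//B3LYP-D3(BJ)/def2-SVP in the gas phase of path 2 lies 1.7 kcal/mol above that of path 1. In the calculation, the transition state found for path 1 lies below that found for path 2, but this favours neither enantiomer.

What do the two saddle points look like? At each transition state the reacting atoms form a ring of five atoms. For how far the bonds have come, the bond orders are of Wiberg's kind, in the IAO basis, at B3LYP-D3(BJ)/def2-SVP. The two paths are about the same in the C9-C6 distance, the O1-C4 distance, the mean share of their change in bond order that the two forming bonds have made and the synchronicity, all at the transition state. Along the path, the transition state is central in both paths.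

And the two ends of the reaction? The reaction energy in electronic energy between the separate, relaxed molecules of the two sides at ωB97M-V/def2-TZVP//B3LYP-D3(BJ)/def2-SVP in the gas phase on path 1, -32.2 kcal/mol, and that on path 2, -32.2 kcal/mol, are about the same.

How do the barriers look at the level of the geometry optimisation? Path 1 has a barrier on path 1 of 1.5 kcal/mol in electronic energy above the separated molecules at B3LYP-D3(BJ)/def2-SVP in the gas phase. Path 2 has a barrier on path 2 of 2.5 kcal/mol in electronic energy above the separated molecules at B3LYP-D3(BJ)/def2-SVP in the gas phase.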